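`C=C/[CH:7]=[N+:4](\C)[CH2-:8].c1ccc([C:9]#[CH:5])nc1>>C=C[C@H:7]1[N:4](C)[CH2:8][CH:5]=[C:9]1c1ccccn1`

`C=C/[CH:7]=[N+:4](\C)[CH2-:8].CO[C:9]#[CH:5]>>C=C[C@H:7]1[N:4](C)[CH2:8][CH:5]=[C:9]1OC`

Taken from left to right as drawn, the one reaction is a 1,3-dipolar cycloaddition of an azomethine ylide to an alkyne and so is the other.

The two reactions differ in one thing, the group on C9. The 2-pyridyl member has a pyridine ring there, joined through the ring carbon next to the ring nitrogen; the methoxy member has a methoxy group, joined through its oxygen. The left-hand side of each member holds two molecules. One is the azomethine ylide, in which C7 carries a vinyl group and is double-bonded to a positively charged N4, and N4 is also bonded to C8, a methylene end with a negative charge. The other is a terminal alkyne with a triple bond between C9 and C5. The right-hand side of each member is one molecule, with a five-membered ring of N4, C7, C9, C5 and C8. Two bonds are new there: C7-C9 and C8-C5. C7-N4 is double on the left and single on the right. C9-C5 is triple on the left and double on the right. The charges on N4 and C8 are gone. The changed group stands directly on C9, an atom whose bonds change: on the left on an alkyne carbon, on the right on a ring carbon.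

The reaction energies compared are electronic ones, for the gas phase; structures are not part of the comparison: reactants and products are those optimised at B3LYP-D3(BJ)/def2-SVP for both levels; either member's reaction energy is a difference between the separate, relaxed molecules of the two sides: right-hand side less left-hand side; two reaction energies within 1.0 kcal/mol of each other are too close to call; otherwise the more negative one is named as the lower.

The 2-pyridyl member has a reaction energy of -79.8 kcal/mol at M06-2X/def2-TZVP, the methoxy member one of -86.8 kcal/mol: the methoxy member is lower in reaction energy by 7.0 kcal/mol.

The 2-pyridyl member's reaction energy at ωB97M-V/def2-TZVP amounts to -86.4 kcal/mol, the methoxy member's to -93.7 kcal/mol: the methoxy member is lower in reaction energy by 7.3 kcal/mol.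

On paper, the methoxy member's reaction forwards and the 2-pyridyl member's backwards add up to an exchange, whose energy is the methoxy member's reaction energy less the 2-pyridyl member's.

Between M06-2X/def2-TZVP and ωB97M-V/def2-TZVP the shifts in reaction energy are -6.6 kcal/mol for the 2-pyridyl member, -6.9 kcal/mol for the methoxy member; with its sign, the difference is -7.0 kcal/mol before and -7.3 kcal/mol after the change, 0.3 kcal/mol apart.

From 374 reactions of this class 545 pairs were formed and counted: signs aside, the median is 5.4 kcal/mol for a reaction energy's shift and 0.3 kcal/mol for a difference's change, and 0.9 kcal/mol bounds the change in eight pairs out of ten; 467 pairs can be ranked at M06-2X/def2-TZVP, and at ωB97M-V/def2-TZVP the ranking is unchanged in 461, reversed in none and lost, as too close, in 6; this pair was itself counted.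

For a pair of the class that was not counted, carry the difference at M06-2X/def2-TZVP over unchanged; eight times out of ten the difference at ωB97M-V/def2-TZVP lies within 0.9 kcal/mol of that; the ranking is kept in 461 of 467 ranked pairs; one reaction energy alone shifts by 5.4 kcal/mol in the median, at least double the 0.3 kcal/mol of a difference; whether either level is right in itself, these counts do not say.

For this pair the rule is off by 0.3 kcal/mol, a miss within the 0.9 kcal/mol that covers eight pairs in ten; the ranking is the same both times: the methoxy member lies lower at M06-2X/def2-TZVP and at ωB97M-V/def2-TZVP.

How often such an estimate holds was counted on some computed cases of the class; for further cases it may hold less often.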